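The bonds to be made and broken run between the named atoms of this reaction, `C1CC1[CH2:9][OH:5].C1CC1[N:3]=[CH2:1]>>C1CC1[CH:9]=[O:5].C1CC1[NH:3][CH3:1]`: H9-C9 and O5-H5 break, H9-C1 and H5-N3 form. One molecule is a primary alcohol, cyclopropylmethanol. Its carbinol carbon C9 stands directly on a three-membered carbon ring and carries O5, H9 and a second hydrogen, and O5 carries H5. The other molecule is an imine, the one from formaldehyde and cyclopropylamine. Its N3 is joined by a double bond to C1, a methylene end with two hydrogens and no other group, and N3 carries a three-membered carbon ring of its own and no hydrogen. The atoms that give up hydrogen, C9 and O5, are neighbours in one molecule, and the atoms that take it up, C1 and N3, are neighbours in the other. The alcohol becomes an aldehyde: C9-O5 rises to a double bond and C9 keeps one hydrogen. The imine becomes a secondary amine: C1-N3 drops to a single bond, C1 is now a methyl group that bears the former H9, and N3 bears the former H5.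

We have computed 54 reactions of this reaction's class ourselves and counted them into a card (a summary in numbers, counted over reactions of one class); as drawn, each of them is an uncatalysed transfer of two hydrogens from an alcohol to an imine; without exception they pair an alkanol, a primary alcohol, or a secondary alcohol with a methyl group on the carbinol carbon, with an imine of formaldehyde, an N-methyl aldimine of another aldehyde or an imine of acetone; their size: 7 to 11 non-hydrogen atoms in all. Electronic energies throughout, at ωB97M-V/def2-TZVP//B3LYP-D3(BJ)/def2-SVP in the gas phase; barriers are measured from the separated molecules. On the card the middle eight tenths of the barriers run from 28.1 kcal/mol to 31.3 kcal/mol, around a median of 29.4 kcal/mol. With each member left out in turn, the median of the others misses its barrier by 1.0 kcal/mol on the mean and comes within two kcal/mol for 85% of them. Left out in its turn, this reaction is given 29.4 kcal/mol. The barrier that the calculation finds for this reaction is 31.3 kcal/mol. Among the card's barriers this one lies at the upper edge of the span that holds eight of ten, within 0.1 kcal/mol of that end. The estimate stands 1.9 kcal/mol too low, which is larger than the 1.0 kcal/mol that the card errs by on the mean. At the saddle point, for H9-C1 the card's middle eight tenths run from 1.51 Å to 1.54 Å, the card's estimate is 1.53 Å, the calculated length 1.53 Å; for H5-N3 the card's middle eight tenths run from 1.10 Å to 1.16 Å, the card's estimate is 1.14 Å, the calculated length 1.16 Å; for H9-C9 the card's middle eight tenths run from 1.26 Å to 1.29 Å, the card's estimate is 1.28 Å, the calculated length 1.27 Å; for O5-H5 the card's middle eight tenths run from 1.32 Å to 1.47 Å, the card's estimate is 1.38 Å, the calculated length 1.35 Å.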